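`Clc1ccc([C:1]#[N+:9][S-:7])cc1.c1coc([C:5]#[CH:8])c1`

Two new bonds have to be made, C1-C8 and S7-C5, and no bond breaks in the reaction as drawn: `Clc1ccc([C:1]#[N+:9][S-:7])cc1.c1coc([C:5]#[CH:8])c1>>Clc1ccc(-[c:1]2[n:9][s:7][c:5](-c3ccco3)[cH:8]2)cc1`. Both new bonds link one molecule to the other, one at each end of the reacting units, so a ring closes. C1-N9 and C8-C5, each drawn as a triple bond in its reactant, end up as ring bonds of the product.

One reactant is `[S-][N+]#Cc1ccc(Cl)cc1`, labelled `Clc1ccc([C:1]#[N+:9][S-:7])cc1`. Its reacting unit is a chain of three atoms: C1 is triply bonded to N9, and N9 is singly bonded to S7. N9 carries a formal positive charge and S7 a formal negative charge, and S7 has no other neighbour. C1 bears a phenyl ring, and the chlorine stands para to the ring carbon attached to C1.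

The other reactant is `C#Cc1ccco1`, labelled `c1coc([C:5]#[CH:8])c1`: a furan ring carrying an ethynyl group. C8 is the terminal alkyne carbon and bears one hydrogen. C5 bears the furan ring, attached through the ring carbon next to the ring oxygen.

The product, `Clc1ccc(-c2cc(-c3ccco3)sn2)cc1`, is an isothiazole, a five-membered ring in which sulfur and nitrogen are neighbours, and it carries no formal charges. Its labelled form is `Clc1ccc(-[c:1]2[n:9][s:7][c:5](-c3ccco3)[cH:8]2)cc1`. Going round the ring, the atoms run C1, N9, S7, C5, C8. The chlorophenyl group stays on C1, which now has N9 and C8 as ring neighbours. The furan ring stays on C5, between S7 and C8 in the new ring. C8 keeps its hydrogen and stands between the two carbons that bear the rings.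

A card of this reaction's class is counted over 41 reactions that we have computed ourselves, each with a path that joins its two ends; each is, as drawn, a 1,3-dipolar cycloaddition of a nitrile sulfide to an alkyne; all of them are computed here along the path that bonds the substituted carbon of the alkyne to the sulfur end of the dipole, and pair a nitrile sulfide with a terminal alkyne; this reaction, of which the same holds, is not among them. The level is ωB97M-V/def2-TZVP//B3LYP-D3(BJ)/def2-SVP in the gas phase, the energies are electronic, and a barrier counts from the separated molecules. The card's barriers have a median of 8.4 kcal/mol, which is the card's estimate for this reaction; eight of ten lie between 5.6 kcal/mol and 11.5 kcal/mol. With each member left out in turn, the median of the others misses its barrier by 1.9 kcal/mol on the mean and comes within two kcal/mol for 44% of them. This reaction's barrier from the calculation itself is 10.4 kcal/mol. This barrier lies inside the span in which eight of ten of the card's barriers lie. At 2.0 kcal/mol too low, the estimate's miss is about as large as the card's mean error of 1.9 kcal/mol. At the saddle point, C1-C8: between 2.16 Å and 2.36 Å in eight of ten of the card's reactions, 2.24 Å in their median, which is the estimate, 2.33 Å in the calculation, 0.09 Å apart; S7-C5: between 2.71 Å and 3.32 Å in eight of ten of the card's reactions, 2.85 Å in their median, which is the estimate, 2.78 Å in the calculation, 0.07 Å apart. S7-C5 is the longer of the two forming bonds in the card's estimate and in the calculation alike. By how far its bonds have changed, this is an early transition state.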